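`C[C@@H:7]1[CH:6]=[C:5](c2cccnc2)[O:1]1`

The bonds to be made and broken join the labelled atoms O1, C5, C6 and C7 in the reaction as drawn: `C[C@@H:7]1[CH:6]=[C:5](c2cccnc2)[O:1]1>>C/[CH:7]=[CH:6]/[C:5](c1cccnc1)=[O:1]`. As drawn, from left to right, this step is a four-electron ring opening of a 2H-oxete. The two sides are isomers, built from the same atoms. The reactant is a four-membered ring of one oxygen and three carbons, with one carbon-carbon double bond inside the ring. O1 is bonded to C5 and to C7. C5 carries a pyridine ring, joined through a ring carbon two bonds from the nitrogen, and is double-bonded to C6, which bears one hydrogen. C7 is singly bonded to C6 and carries a methyl group and one hydrogen; it is a stereocentre, drawn with one defined configuration. The product is an open-chain enone, a ketone with a carbon-carbon double bond next to its carbonyl group. O1-C7 breaks. O1-C5 rises to a double bond, the carbonyl group of the product. C5-C6 drops to a single bond. C6-C7 rises to a double bond. No bond forms between atoms that are apart in the reactant. The methyl group on C7 and C5 on C6 stand trans across the new double bond, and C7 is no longer a stereocentre. A reaction energy is the difference between the reactant and the product, each at its lowest located minimum; the geometries come from B3LYP-D3(BJ)/def2-SVP and stay the same at both levels; all energies are electronic energies in the gas phase. This step's reaction energy is -26.5 kcal/mol at B3LYP-D3(BJ)/def2-SVP and -22.9 kcal/mol at ωB97M-V/def2-TZVP, a shift of +3.6 kcal/mol. For this class (319 counted steps), the same change of level shifts the reaction energy by +4.3 kcal/mol in the median, by +2.6 kcal/mol to +5.8 kcal/mol in eight of ten; among those counted, this step lies inside that span. For a further step in this class, the estimate of the reaction energy at ωB97M-V/def2-TZVP is the value at B3LYP-D3(BJ)/def2-SVP plus 4.3 kcal/mol, give or take 1.7 kcal/mol, as far as that span reaches from the median; the margin is on the shift between the two levels alone, not on how accurate either level is. Worked on this step, -26.5 kcal/mol plus 4.3 kcal/mol makes -22.2 kcal/mol; the calculation at ωB97M-V/def2-TZVP has -22.9 kcal/mol; 0.7 kcal/mol apart, inside the margin.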